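`N#CC[C:8]#[N+:9][S-:1].C[C:4](C)=[N:5]CC#N>>C[C:4]1(C)[S:1][N:9]=[C:8](CC#N)[N:5]1CC#N`

`N#CC[C:8]#[N+:9][S-:1].C[C:4](C)=[N:5]C(F)(F)F>>C[C:4]1(C)[S:1][N:9]=[C:8](CC#N)[N:5]1C(F)(F)F`

The pair shown is made of two reactions of a single class: each time, from left to right as drawn, a 1,3-dipolar cycloaddition of a nitrile sulfide to an imine.

The single change between the two structures is the group on N5: a cyanomethyl group in the cyanomethyl member, a trifluoromethyl group in the trifluoromethyl member. On the left-hand side of each reaction stand two molecules. One is the nitrile sulfide, with a cyanomethyl group on C8, a triple bond C8-N9, S1 bonded to N9, a formal positive charge on N9 and a formal negative charge on S1. The other is the imine, with two methyl groups on C4 and a double bond N5-C4. The right-hand side of each reaction is one molecule built around a five-membered ring. Its ring atoms run S1, N9, C8, N5, C4. Two bonds form, C8-N5 and S1-C4. C8-N9, triple on the left, is double on the right, N5-C4 drops to a single bond, and the formal charges on N9 and S1 are gone. The changed group stands directly on N5, an atom whose bonds change: on the left beside the double bond to C4, on the right on the ring nitrogen between C4 and C8. In the cyanomethyl member a methylene carbon bonds to N5 and separates the cyano group from it; in the trifluoromethyl member the carbon bearing three fluorine atoms bonds to N5.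

For both members the reaction energy is taken between the separate, relaxed molecules of the two sides, right-hand side less left-hand side; lower means more negative or less positive, and a lower member is named only where the two differ by more than 1.0 kcal/mol; the structures of reactants and products were optimised once, at B3LYP-D3(BJ)/def2-SVP, and both levels use them; gas phase and electronic energy are common to the four reaction energies. For the reaction energy at B3LYP/def2-SVP the calculation returns -36.9 kcal/mol for the cyanomethyl member and -32.9 kcal/mol for the trifluoromethyl member: a difference of 4.0 kcal/mol, and the cyanomethyl member lies lower. The reaction energies at B3LYP-D3(BJ)/def2-SVP are -48.2 kcal/mol (the cyanomethyl member) and -43.3 kcal/mol (the trifluoromethyl member); the difference comes to 4.9 kcal/mol, and the lower value belongs to the cyanomethyl member. The difference, the trifluoromethyl member's reaction energy less the cyanomethyl member's, is what a formal exchange would cost or give: the trifluoromethyl member's reaction forwards together with the cyanomethyl member's backwards. The shifts from B3LYP/def2-SVP to B3LYP-D3(BJ)/def2-SVP are -11.3 kcal/mol (the cyanomethyl member) and -10.4 kcal/mol (the trifluoromethyl member); that takes the difference from +4.0 kcal/mol to +4.9 kcal/mol: a change of 0.9 kcal/mol. The count for this class covers 71 pairs built from 58 reactions: a reaction energy shifts by 9.8 kcal/mol in the median, a difference by 1.6 kcal/mol (sizes only); eight in ten differences change by 2.1 kcal/mol at most; for the 50 pairs that can be ranked at B3LYP/def2-SVP, the ranking at B3LYP-D3(BJ)/def2-SVP is the same in 41, reversed in 2 and too close to call in 7; this pair is one of the pairs counted for the class. For a pair of the class that was not counted, no correction is applied: the difference at B3LYP/def2-SVP is taken over at B3LYP-D3(BJ)/def2-SVP, and eight times out of ten that misses by 2.1 kcal/mol or less; of the 50 ranked pairs the ranking survives in 41; a difference changes by 1.6 kcal/mol in the median, a reaction energy on its own shifts by 9.8 kcal/mol: at least twice as much; the counts compare one setting with the other and give no verdict on either level. The rule, applied to this pair, misses by 0.9 kcal/mol, within the 2.1 kcal/mol allowed; and the cyanomethyl member keeps the lower reaction energy from B3LYP/def2-SVP to B3LYP-D3(BJ)/def2-SVP.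

How often such an estimate holds was counted on some computed cases of the class; for further cases it may hold less often.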